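In `CN=[C:5]=[N:6]COC.[O:8]=[CH:7][OH:3]>>C/N=[C:5](/[NH:6]COC)[O:8][CH:7]=[O:3]`, the bonds N6-H3 and C5-O8 have to form and the bond O3-H3 has to break. The step drawn here, read from left to right, is an addition of a carboxylic acid to a carbodiimide over a ring of six, giving the O-acylisourea. H3 leaves O3 and ends on N6, and C5, the central carbon of the carbodiimide, takes up O8, the carbonyl oxygen of the acid. In the same step C7-O3 rises to a double bond, O8-C7 drops to a single bond and N6-C5 drops to a single bond.

How high is the saddle point that joins these two ends? Does its height stay the same when other kinds of energy replace the bare electronic energy? And from which zero is it read, the separated molecules or their complex? For what comes next, unless the sentence names something else, read every energy as electronic energy at ωB97M-V/def2-TZVP on geometries from B3LYP-D3(BJ)/def2-SVP in the gas phase and every barrier as measured from the separated molecules. The calculation finds a barrier that comes to 4.7 kcal/mol in electronic energy above the separated molecules at ωB97M-V/def2-TZVP//B3LYP-D3(BJ)/def2-SVP in the gas phase.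

The vibrations of the saddle point and of the two molecules enter with zero-point energy, and the step then has a barrier that comes to 4.6 kcal/mol in electronic energy with zero-point energy above the separated molecules at ωB97M-V/def2-TZVP//B3LYP-D3(BJ)/def2-SVP in the gas phase. The enthalpy of activation is the difference in enthalpy between the saddle point and its starting point, with zero-point and thermal energy added to the electronic energy at each end. On that footing the step has a barrier that comes to 3.9 kcal/mol in enthalpy above the separated molecules at ωB97M-V/def2-TZVP//B3LYP-D3(BJ)/def2-SVP in the gas phase. Free energy is the next kind, and with harmonic modes the step carries a barrier that comes to 17.2 kcal/mol in free energy (harmonic, 1 atm) above the separated molecules at ωB97M-V/def2-TZVP//B3LYP-D3(BJ)/def2-SVP in the gas phase. As for the size of this move from one kind to the other, at B3LYP-D3(BJ)/def2-SVP in the gas phase, free energy (harmonic, 1 atm) in place of electronic energy raises the barrier, counted from the separated molecules, by 12.5 kcal/mol. With the low modes treated after Grimme, the saddle point stands at a barrier that comes to 17.3 kcal/mol in free energy (low modes after Grimme, 1 atm) above the separated molecules at ωB97M-V/def2-TZVP//B3LYP-D3(BJ)/def2-SVP in the gas phase. The standard state is the remaining setting, and with it the step has a barrier that comes to 15.4 kcal/mol in free energy (low modes after Grimme, 1 M) above the separated molecules at ωB97M-V/def2-TZVP//B3LYP-D3(BJ)/def2-SVP in the gas phase. The harmonic treatment on that standard state yields a barrier that comes to 15.3 kcal/mol in free energy (harmonic, 1 M) above the separated molecules at ωB97M-V/def2-TZVP//B3LYP-D3(BJ)/def2-SVP in the gas phase.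

So far the count has started from the separated molecules. The two partners also meet in a complex, and this minimum at the reactant end of the path is a second starting point. Read from there, the same saddle point stands at a barrier that comes to 16.1 kcal/mol in electronic energy above the complex of the two partners at ωB97M-V/def2-TZVP//B3LYP-D3(BJ)/def2-SVP in the gas phase. Its free-energy counterpart is a barrier that comes to 15.4 kcal/mol in free energy (low modes after Grimme, 1 M) above the complex of the two partners at ωB97M-V/def2-TZVP//B3LYP-D3(BJ)/def2-SVP in the gas phase. How far apart do the two zeros lie? Counted from the complex of the two partners the barrier in electronic energy at B3LYP-D3(BJ)/def2-SVP in the gas phase is 16.1 kcal/mol higher than counted from the separated molecules. The depth of the complex is no sharp number here: in a double-zeta basis close partners borrow each other's basis functions, and that lowers both the complex and the transition state by a few kcal/mol against the separated molecules.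

Where does the path lead once the saddle point is passed? The step has a reaction energy of -6.0 kcal/mol in electronic energy between the minima at the two ends of the path at ωB97M-V/def2-TZVP//B3LYP-D3(BJ)/def2-SVP in the gas phase. The path shows a reaction energy of -4.4 kcal/mol in electronic energy between the minima at the two ends of the path at B3LYP-D3(BJ)/def2-SVP in the gas phase.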